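Which bonds have to change in this step, `CN(C)C(=O)[C:3]1=[CH:1][CH:8]=[CH:4][C@H:6]1[SiH:5](C)C>>CN(C)C(=O)[C@:3]1([SiH:5](C)C)[CH:1]=[CH:8][CH:4]=[CH:6]1`, and what sits at the reacting atoms?

Si5-C3 has to be made and Si5-C6 has to be broken, and those are the two bonds of the step that form or break outright. As drawn, from left to right, this step is a [1,5]-sigmatropic shift of a silyl group around a cyclopentadiene ring.

Take the reactant first. Its ring has five carbon atoms, which run C3, C1, C8, C4, C6 and close back onto C3, so C3 and C6 are neighbours. Two ring bonds are drawn double, C3-C1 and C8-C4, with C1-C8 drawn single between them, and C6-C4 is drawn single as well. C6 is the saturated ring carbon and is drawn as a stereocentre: it bears one hydrogen and the silicon atom Si5. Si5 carries a hydrogen of its own and two methyl groups, and it keeps all three through the step. C3 bears the dimethylamide group, whose carbonyl carbon is bonded directly to the ring. C1, C8 and C4 each bear one hydrogen.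

The double bonds of the ring are redrawn in the same step: C3-C1 drops to a single bond, C8-C4 drops to a single bond, C1-C8 rises to a double bond and C6-C4 rises to a double bond. No bond of the dimethylamide group is among those that change.

What is new in the product, `CN(C)C(=O)[C:3]1([SiH:5](C)C)[CH:1]=[CH:8][CH:4]=[CH:6]1`, is C3 as the saturated ring carbon, bearing Si5 and the dimethylamide group on one atom, while C6 is now a doubly bonded ring carbon with its one hydrogen.

Both barriers are electronic energies in the gas phase, counted from the reactant at its lowest located minimum, on geometries from B3LYP-D3(BJ)/def2-SVP. +0.8 kcal/mol: by so much this step's barrier moves from M06-2X/def2-TZVP, 14.0 kcal/mol, to ωB97M-V/def2-TZVP, 14.8 kcal/mol. Its class, 212 steps computed alike, has a median of +1.0 kcal/mol for that change, with eight of ten from +0.7 kcal/mol to +1.1 kcal/mol: this step lies inside that span. The barrier at M06-2X/def2-TZVP with the class's median added came within 0.3 kcal/mol of the barrier at ωB97M-V/def2-TZVP in eight of ten or more of these steps: allow for as much on a next step of the class. This step's own sum, 15.0 kcal/mol, misses its barrier at ωB97M-V/def2-TZVP by 0.2 kcal/mol: within the allowance.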